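`Cl[C:4]1=[CH:7][CH:8]=[CH:5]C1.C1COC([CH:3]=[O:9])O1`

What sits on the atoms that react? All four members share one diene, `Cl[C:4]1=[CH:7][CH:8]=[CH:5]C1`, a ring of five carbons. Its two diene ends are C4, which carries the chlorine, and C5, which carries a hydrogen. An unlabelled methylene carbon links these two ends. The partner is an aldehyde in every member, with C3 as the carbonyl carbon and O9 as the carbonyl oxygen. Here is the first member, the 1,3-dioxolan-2-yl one, drawn as a whole: `Cl[C:4]1=[CH:7][CH:8]=[CH:5]C1.C1COC([CH:3]=[O:9])O1>>Cl[C@@:4]12C[C@@H:5]([CH:8]=[CH:7]1)[C@H:3](C1OCCO1)[O:9]2`.

Which bonds change? Two bonds form in the same step: C5-C3 and C4-O9. Reading the drawing across the arrow, C8-C7 rises to a double bond. C5-C8 and C7-C4 each drop to a single bond, and so does C3-O9. The reacting atoms form a ring of six atoms at the transition state in each of the four members. The chlorine stays on C4, which ends up bonded to O9, and the methylene carbon remains as a bridge between C4 and C5.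

What differs from member to member? Only the group on C3, which stands directly on the carbon that takes up the new bond from C5. In `[O:9]=[CH:3]C1OCCO1` the group is a saturated five-membered ring, and the carbon attached to C3 carries both ring oxygens. In `CCC[CH:3]=[O:9]` it is a chain of three carbons, and the attached carbon bears one further carbon and two hydrogens. In `[O:9]=[CH:3]c1ncco1` the attached carbon belongs to a five-membered ring with double bonds, bonded to the ring's oxygen and to its nitrogen. In `[O:9]=[CH:3]C(F)F` the attached carbon carries two fluorines and a hydrogen. Three of the groups thus put two atoms other than carbon on the carbon next to C3, and the propyl group puts none there. The oxazol-2-yl group stands apart among those three as the one whose attached carbon lies in an unsaturated ring.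

What should the group on C3 do to the barrier? The forecaster reasoned that the occupied orbitals of the diene would interact with the empty orbital of the carbonyl. The forecaster argued that any group lowering that empty orbital should lower the barrier. An alkyl group should push electron density into the carbonyl and should raise the barrier. The forecaster judged the difluoromethyl group the strongest inductive withdrawer of the four and expected the lowest barrier there. The oxazol-2-yl group should come second: the forecaster reasoned that it would withdraw too but that its conjugation with the carbonyl would blunt the effect. The 1,3-dioxolan-2-yl group should come third, with two oxygens expected to withdraw less strongly than two fluorines. The propyl group should give the highest barrier of the four.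

How high do the barriers stand? Unless the sentence names something else, read every energy as electronic energy at ωB97M-V/def2-TZVP on geometries from B3LYP-D3(BJ)/def2-SVP in the gas phase and every barrier as measured from the separated molecules. Each member's transition state is the exo one; the endo paths are not compared here. The blind forecast that the barriers would rise in the order the difluoromethyl member, the oxazol-2-yl member, the 1,3-dioxolan-2-yl member and the propyl member does not hold: in rising order of the barrier in electronic energy above the separated molecules at ωB97M-V/def2-TZVP//B3LYP-D3(BJ)/def2-SVP in the gas phase: the difluoromethyl member, 14.1 kcal/mol, and the 1,3-dioxolan-2-yl member, 14.2 kcal/mol, about the same; the oxazol-2-yl member, 17.9 kcal/mol; the propyl member, 22.3 kcal/mol. Across the four aldehydes the calculation gives a range of 8.2 kcal/mol between the lowest and the highest value of the barrier in electronic energy above the separated molecules at ωB97M-V/def2-TZVP//B3LYP-D3(BJ)/def2-SVP in the gas phase in the series.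

Which other quantity moves along with these barriers? The reaction energy is the one to try to begin with, as each reaction turns the same diene into a bridged product. Across the four reactions, in rising order of the reaction energy in electronic energy between the separate, relaxed molecules of the two sides at ωB97M-V/def2-TZVP//B3LYP-D3(BJ)/def2-SVP in the gas phase: the difluoromethyl member, -18.9 kcal/mol, and the 1,3-dioxolan-2-yl member, -18.5 kcal/mol, about the same; the oxazol-2-yl member, -13.8 kcal/mol; the propyl member, -12.2 kcal/mol. Does the reaction energy go along with the barrier here? Among the four members, in every pair that differs in both, the lower barrier in electronic energy above the separated molecules at ωB97M-V/def2-TZVP//B3LYP-D3(BJ)/def2-SVP in the gas phase goes with the lower reaction energy between the separate, relaxed molecules of the two sides.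

Next come the new bonds at the saddle point. The bond orders are of Wiberg's kind, in the IAO basis, at B3LYP-D3(BJ)/def2-SVP. As for its place on the path, the transition state is central in all four members. The bond to oxygen gives a distance to compare, and in the optimised structures, in rising order of the length of C4-O9 at the transition state: the oxazol-2-yl member, 2.03 Å; the propyl member, 2.12 Å; the 1,3-dioxolan-2-yl member, 2.21 Å, and the difluoromethyl member, 2.22 Å, about the same. Does the C4-O9 distance go along with the barrier? Among the four members, in four of the five pairs that differ in both, the lower barrier in electronic energy above the separated molecules at ωB97M-V/def2-TZVP//B3LYP-D3(BJ)/def2-SVP in the gas phase goes with the longer C4-O9 distance at the transition state, in the other one with the shorter.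

How far has each forming bond come in terms of bond order? In rising order of the share of its change in bond order that C4-O9 has made at the transition state: the 1,3-dioxolan-2-yl member, 27%, and the difluoromethyl member, 27%, and the propyl member, 31%, about the same; the oxazol-2-yl member, 38%. Take the oxazol-2-yl member for the other bond: C5-C3 has covered 53% of the way to its product bond order at the transition state of the oxazol-2-yl member, and at the transition state of the oxazol-2-yl member, C4-O9 is less advanced than C5-C3. Its mean over both forming bonds is worth a look as well: on average the two forming bonds stand at 46% of their change in bond order at the transition state of the oxazol-2-yl member. Now the difluoromethyl member: C5-C3 is further along than C4-O9 at the transition state of the difluoromethyl member, and on average the two forming bonds stand at 41% of their change in bond order at the transition state of the difluoromethyl member.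

How even is the change across the two forming bonds? In rising order of the synchronicity at the transition state: the 1,3-dioxolan-2-yl member, 0.65, and the difluoromethyl member, 0.66, about the same; the propyl member, 0.72; the oxazol-2-yl member, 0.83.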